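`C[SiH:1](C)[CH2:6][C:8](c1cc(F)cc(F)c1)=[O:5]`

Let us start with what is drawn on the board. On the left, Si1 carries two methyl groups and one hydrogen, and it sits on the methylene carbon C6. Next to C6 stands the carbonyl carbon C8, which bears O5 and a phenyl ring with two fluorines. We write out the whole step: `C[SiH:1](C)[CH2:6][C:8](c1cc(F)cc(F)c1)=[O:5]>>C[SiH:1](C)[O:5][C:8](c1cc(F)cc(F)c1)=[CH2:6]`. Reading across, we see that Si1-O5 forms and Si1-C6 breaks, while C6-C8 rises to a double bond and C8-O5 drops to a single bond.

As drawn, from left to right, this step is a 1,3-shift of a silyl group from carbon to oxygen.

What should we make of the two sides? From the structures one would expect the exchange of a silicon-carbon bond for a stronger silicon-oxygen bond to outweigh the trade of a carbonyl double bond for a weaker carbon-carbon double bond. The forecaster reasoned that the aryl ring should conjugate with the new double bond. The forecaster reasoned that the two fluorines should push the reaction energy a bit further negative. The forecaster pictured a cyclic arrangement with silicon bound to both C6 and O5. It reasoned that silicon would have to expand its coordination. It reasoned that oxygen should gain negative character and silicon positive character. The forecaster expected the compact silyl group and the aryl ring to ease the climb somewhat.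

So how high is the saddle point? Unless something else is named, an energy here is an electronic energy at ωB97M-V/def2-TZVP on geometries from B3LYP-D3(BJ)/def2-SVP in the gas phase, and a barrier is counted from the reactant at its lowest located minimum. The calculation finds a 29.9 kcal/mol barrier in electronic energy above the reactant at its lowest located minimum at ωB97M-V/def2-TZVP//B3LYP-D3(BJ)/def2-SVP in the gas phase. On the height of that saddle point, the blind forecast of 32.0 kcal/mol for the barrier in electronic energy above the reactant at its lowest located minimum at ωB97M-V/def2-TZVP//B3LYP-D3(BJ)/def2-SVP in the gas phase lies 2.1 kcal/mol over the calculated value.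

Now we go through the kinds of energy for this one saddle point. Next on the board comes a 28.9 kcal/mol barrier in electronic energy with zero-point energy above the reactant at its lowest located minimum at ωB97M-V/def2-TZVP//B3LYP-D3(BJ)/def2-SVP in the gas phase. Then we write a 28.5 kcal/mol barrier in enthalpy above the reactant at its lowest located minimum at ωB97M-V/def2-TZVP//B3LYP-D3(BJ)/def2-SVP in the gas phase. The step to free energy brings a 30.2 kcal/mol barrier in free energy (harmonic, 1 atm) above the reactant at its lowest located minimum at ωB97M-V/def2-TZVP//B3LYP-D3(BJ)/def2-SVP in the gas phase.

Grimme's treatment of low modes gives each vibration an entropy between that of a harmonic oscillator and that of a free rotor, closer to the rotor the softer the vibration, while zero-point energy and enthalpy stay harmonic. With that treatment we have a 29.6 kcal/mol barrier in free energy (low modes after Grimme, 1 atm) above the reactant at its lowest located minimum at ωB97M-V/def2-TZVP//B3LYP-D3(BJ)/def2-SVP in the gas phase.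

We turn to the other standard state. The harmonic treatment there gives a 30.2 kcal/mol barrier in free energy (harmonic, 1 M) above the reactant at its lowest located minimum at ωB97M-V/def2-TZVP//B3LYP-D3(BJ)/def2-SVP in the gas phase. Grimme's treatment there gives a 29.6 kcal/mol barrier in free energy (low modes after Grimme, 1 M) above the reactant at its lowest located minimum at ωB97M-V/def2-TZVP//B3LYP-D3(BJ)/def2-SVP in the gas phase.

Where does the step lead? We note a reaction energy in electronic energy between the minima at the two ends of the path at B3LYP-D3(BJ)/def2-SVP in the gas phase that comes to -8.0 kcal/mol. We write a reaction energy in electronic energy between the minima at the two ends of the path at ωB97M-V/def2-TZVP//B3LYP-D3(BJ)/def2-SVP in the gas phase that comes to -10.5 kcal/mol. We take a reaction energy in electronic energy between the separate, relaxed molecules of the two sides at ωB97M-V/def2-TZVP//B3LYP-D3(BJ)/def2-SVP in the gas phase that comes to -9.2 kcal/mol. The blind forecast of -18.0 kcal/mol for the reaction energy in electronic energy between the separate, relaxed molecules of the two sides at ωB97M-V/def2-TZVP//B3LYP-D3(BJ)/def2-SVP in the gas phase lies 8.8 kcal/mol under the calculated value.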